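The forecaster thought of a departing bridge and the ring it would leave behind on seeing the structures: `CO[C:7]1=[CH:2][C@H:3]2[CH:5]=[C:6](C(F)(F)F)[C@@H:10]1[C:4](=O)[O:8]2>>O=[C:4]=[O:8].CO[c:7]1[cH:10][c:6](C(F)(F)F)[cH:5][cH:3][cH:2]1`.

The step drawn here, read from left to right, is a retro-Diels-Alder loss of carbon dioxide from the bicyclic adduct of a 2-pyrone and an alkyne.

What does the drawing show? C4 carries the carbonyl oxygen and is bound to C10, and O8 links C4 to C3. The remaining atoms of the bicycle make up a carbon ring with two double bonds. The methoxy group stands on C7 and the trifluoromethyl group on C6. Two bonds break as drawn, C10-C4 and C3-O8. Carbon dioxide leaves, and the carbon ring comes out aromatic.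

What would the look of the transition state be? The forecaster reasoned that an aromatic ring and linear carbon dioxide would make a very large driving force. The forecaster concluded that the transition state should resemble the reactant and be early. Both breaking bonds should be stretched only moderately.

Which bond would stretch further? The forecaster judged C3-O8 to be the weaker and more polarizable bond. Its lengthening should be assisted by O8 taking on carboxylate character. C3 should develop allylic cation character. The forecaster expected C3-O8 to be clearly longer than C10-C4 at the transition state, with both short of full cleavage.

How high would the barrier be? The forecaster expected aromatization to lower it. The trifluoromethyl group should raise the cost slightly.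

The calculation takes up these questions one at a time, and the lengths are the place to begin. For the carbon-carbon bond, the optimised structures have a C10-C4 distance of 1.55 Å at the reactant end of the path and then a C10-C4 distance of 1.69 Å at the transition state. The forecast of 2.05 Å for C10-C4 came out 0.36 Å too long.

The carbon-oxygen bond is the next question. The computed path carries it from a C3-O8 distance of 1.47 Å at the reactant end of the path to a C3-O8 distance of 1.92 Å at the transition state. The forecast of 2.25 Å for C3-O8 came out 0.33 Å too long.

How far have the two bonds come at that point? Here charges are IAO charges and bond orders are Wiberg bond orders in the IAO basis, at B3LYP-D3(BJ)/def2-SVP. The saddle point has C10-C4 with a bond order of 0.71 at the transition state and C3-O8 with a bond order of 0.45. In terms of progress, C10-C4 has made 21% of its change in bond order, and C3-O8 has made 49% of its change in bond order. Taking the pair, on average the two breaking bonds stand at 35% of their change in bond order. The blind forecast that the transition state would be early holds: the saddle point is early.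

What has happened in the carbon ring by then? The saddle point has C6-C5 with a bond order of 1.74 at the transition state and C7-C2 with a bond order of 1.53. Around the ring stand C5-C3 with a bond order of 1.10 and C3-C2 with a bond order of 1.24. In the departing bridge the calculation has O8-C4 with a bond order of 1.38.

What is the sequence along the path? Along the path C3-O8 changes before C10-C4, and the path runs in one stage. The two breaking bonds share a synchronicity of 0.60 at the transition state.

That leaves the energies: how much does the whole step release, and how high is the climb? Here barriers are counted from the reactant at its lowest located minimum; unless something else is named they are given in electronic energy, in the gas phase, at ωB97M-V/def2-TZVP//B3LYP-D3(BJ)/def2-SVP. Between the two sides the calculation places a -42.7 kcal/mol reaction energy in electronic energy between the separate, relaxed molecules of the two sides at ωB97M-V/def2-TZVP//B3LYP-D3(BJ)/def2-SVP in the gas phase. The climb itself comes out as a 19.6 kcal/mol barrier in electronic energy above the reactant at its lowest located minimum at ωB97M-V/def2-TZVP//B3LYP-D3(BJ)/def2-SVP in the gas phase. The blind forecast of 27.0 kcal/mol for the barrier in electronic energy above the reactant at its lowest located minimum at ωB97M-V/def2-TZVP//B3LYP-D3(BJ)/def2-SVP in the gas phase came out 7.4 kcal/mol too high.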